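The structures come first, as drawn: `C=C/[CH:3]=[CH:7]\[CH:9]=[CH:5]/[CH2:4]c1ccc(Br)cc1>>C=C[CH2:3]/[CH:7]=[CH:9]\[CH:5]=[CH:4]\c1ccc(Br)cc1`. C4 is a methylene end that bears H4 and a para-bromophenyl ring. C3, at the other end of the chain, bears a vinyl group, and C7, C9 and C5 lie between these two carbons. What has to change can be read off the two sides. H4-C4 breaks and H4-C3 forms. C4-C5 rises to a double bond, and so does C7-C9. C5-C9 drops to a single bond, and so does C3-C7.

As drawn, from left to right, this step is a [1,5]-sigmatropic hydrogen shift.

A careful reader now asks what a barrier for this step is worth, since any such number belongs to some level. The saddle point and the minima on both sides were optimised at B3LYP-D3(BJ)/def2-SVP, and the two other levels are single points on those geometries. How far does the barrier differ from level to level? How high does it stand at each? And what separates the two sides at each?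

The level is B3LYP-D3(BJ)/def2-SVP in the gas phase and the energies are given in electronic energy, unless something else is named; a barrier is counted from the reactant at its lowest located minimum. The shifts deserve attention ahead of any absolute value. For the first of the two single-point levels, going from B3LYP-D3(BJ)/def2-SVP to M06-2X/6-31G(d)//B3LYP-D3(BJ)/def2-SVP, in electronic energy in the gas phase, raises the barrier, counted from the reactant at its lowest located minimum, by 2.5 kcal/mol. With the other basis set, going from B3LYP-D3(BJ)/def2-SVP to M06-2X/def2-TZVP//B3LYP-D3(BJ)/def2-SVP, in electronic energy in the gas phase, raises the barrier, counted from the reactant at its lowest located minimum, by 3.3 kcal/mol.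

Only now do the absolute values have their place, with the geometry's own level at the head of the list. The barrier in electronic energy above the reactant at its lowest located minimum in the gas phase, always with the saddle point and the minima on both sides as optimised at B3LYP-D3(BJ)/def2-SVP, comes to 35.9 kcal/mol at B3LYP-D3(BJ)/def2-SVP, 38.4 kcal/mol at M06-2X/6-31G(d) and 39.2 kcal/mol at M06-2X/def2-TZVP.

One question remains open. Each side carries three carbon-carbon double bonds in its chain, drawn in different places, and the structures alone give no energy between them. The calculation finds a 0.8 kcal/mol reaction energy in electronic energy between the separate, relaxed molecules of the two sides at B3LYP-D3(BJ)/def2-SVP in the gas phase. The first single-point level brings a 0.7 kcal/mol reaction energy in electronic energy between the separate, relaxed molecules of the two sides at M06-2X/6-31G(d)//B3LYP-D3(BJ)/def2-SVP in the gas phase. With the other basis set there stands a 0.6 kcal/mol reaction energy in electronic energy between the separate, relaxed molecules of the two sides at M06-2X/def2-TZVP//B3LYP-D3(BJ)/def2-SVP in the gas phase.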